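Believe the drawing and nothing else until the calculation has spoken. The step as drawn is `C/[CH:5]=[CH:9]\[CH2:8][O:6]/[CH:4]=[CH:2]/c1ccccc1F>>C[C@H:5]([CH:9]=[CH2:8])[C@@H:2](c1ccccc1F)[CH:4]=[O:6]`. Read the reactant along its chain. C5 carries a methyl group and a double bond to C9; C9 is joined to the methylene carbon C8; C8 is bonded to O6; O6 is bonded to C4; and C4 has a double bond to C2, which carries a phenyl ring with a fluorine atom beside the point of attachment. That makes a chain of six atoms from C2 to C5, with the oxygen inside it and a substituent on each end. In the product C2 holds the fluorophenyl ring, the aldehyde group built on C4, and C5 as a neighbour; C5 holds the methyl group and a vinyl group made of C9 and C8.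

The drawing demands this much: C2-C5 forms and O6-C8 breaks. C4-O6 rises to a double bond, C8-C9 rises to a double bond, C2-C4 drops to a single bond, and C9-C5 drops to a single bond. As drawn, from left to right, this step is a Claisen-type [3,3]-sigmatropic rearrangement of an allyl vinyl or allyl aryl ether, sulfide or amine.

A drawing carries no energies, and those need terms. Unless something else is named, barriers are counted from the minimum at the reactant end of the path and given in electronic energy, in the gas phase, at B3LYP-D3(BJ)/def2-SVP. The charges are IAO charges and the bond orders are of Wiberg's kind, in the IAO basis.

What do C2-C5 and O6-C8 measure near the start? Once 4% of the stretch of the path in which the bonds change lies behind, the electronic energy at B3LYP-D3(BJ)/def2-SVP in the gas phase has come to 11.7 kcal/mol above the minimum at the reactant end of the path; C2-C5 measures 2.72 Å (bond order 0.04), O6-C8 measures 1.53 Å (0.83).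

Where does the transition state lie? The transition state is reached at 39% of the stretch of the path in which the bonds change. And how high is it? The climb comes out as a barrier of 23.4 kcal/mol at B3LYP-D3(BJ)/def2-SVP in the gas phase, in electronic energy, above the minimum at the reactant end of the path. Beside that stands a barrier of 29.3 kcal/mol at ωB97M-V/def2-TZVP//B3LYP-D3(BJ)/def2-SVP in the gas phase, in electronic energy, above the minimum at the reactant end of the path. The reacting atoms there form a ring of six atoms, in a chair.

Is that transition state early, central or late, judged by the bonds themselves? At the transition state the two forming and breaking bonds stand, on average, at 44% of their change in bond order; under 40% counts as early and over 60% as late, so it is central; the per cent of the stretch measures something else, the place on the way.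

Do O6-C8 and C2-C5 change together, or one after the other? Along the path O6-C8 changes before C2-C5. At what point has each of them made half of its change? O6-C8 has made half of its change by 31% of the stretch of the path in which the bonds change, and C2-C5 has made half of its change by 61% of that stretch. The path runs in one stage.

What do C2-C5 and O6-C8 measure on the far side of the transition state? Once 73% of the stretch of the path in which the bonds change lies behind, the electronic energy at B3LYP-D3(BJ)/def2-SVP in the gas phase has come to 14.2 kcal/mol above the minimum at the reactant end of the path; C2-C5 measures 2.04 Å (bond order 0.62), O6-C8 measures 2.39 Å (0.08). At 73% of that stretch the path is not yet at its end: the energy there lies 23.9 kcal/mol above the minimum at the product end of the path. The step as a whole comes with a -9.7 kcal/mol reaction energy at B3LYP-D3(BJ)/def2-SVP in the gas phase, in electronic energy, between the minima at the two ends of the path.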